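The hydrogen member starts from `[CH2:3]=[N+:7]([CH2-:2])C`, where C3 is a methylene end, and the methyl member from `[CH2-:2]/[N+:7](C)=[CH:3]\C`, where C3 carries one hydrogen and a methyl group. In both, C2 is a methylene end and N7 bears a methyl group. Their partner is `[CH:6]#[C:4]c1ccccn1`, whose C4 bears the pyridine ring and whose C6 bears one hydrogen. The reaction as drawn for the hydrogen member is `C[N+:7](=[CH2:3])[CH2-:2].c1ccc([C:4]#[CH:6])nc1>>C[N:7]1[CH2:3][CH:6]=[C:4](c2ccccn2)[CH2:2]1`. C3-C6 forms and C2-C4 forms, and a ring of five atoms closes that holds N7. The one change sits directly on C3, an atom that takes on a new bond.

The forecaster reasoned that the methyl group would be a weak donor and would lower the barrier a little. The forecaster argued that the group would also stand in the way of the incoming alkyne at the forming bond. The forecaster judged that this cost would outweigh the small electronic gain. The forecaster expected the hydrogen on C6 to keep that cost within limits. The forecaster expected the hydrogen member to have the lower barrier, and it guessed a value for the gap.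

The level is ωB97M-V/def2-TZVP//B3LYP-D3(BJ)/def2-SVP in the gas phase, the energies are given in electronic energy and a barrier is counted from the separated molecules, unless something else is named. The blind forecast that the hydrogen member would have the lower barrier holds: the barrier in electronic energy above the separated molecules at ωB97M-V/def2-TZVP//B3LYP-D3(BJ)/def2-SVP in the gas phase for the hydrogen member, -2.4 kcal/mol, is lower than that for the methyl member, -0.5 kcal/mol. On the size of the difference, the blind forecast of 2.0 kcal/mol for the gap by which the hydrogen member would lie below the other, both barriers taken in electronic energy above the separated molecules at ωB97M-V/def2-TZVP//B3LYP-D3(BJ)/def2-SVP in the gas phase, came out 0.1 kcal/mol too large, which counts as a hit. The calculation finds that the barrier in electronic energy above the separated molecules at ωB97M-V/def2-TZVP//B3LYP-D3(BJ)/def2-SVP in the gas phase of the methyl member lies 1.9 kcal/mol above that of the hydrogen member. The barrier in electronic energy above the separated molecules at B3LYP-D3(BJ)/def2-SVP in the gas phase for the methyl member, -5.1 kcal/mol, is higher than that for the hydrogen member, -6.7 kcal/mol.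

The transition states come next. By bond order is meant the Wiberg bond order in the IAO basis, by charge the IAO charge, at B3LYP-D3(BJ)/def2-SVP. The transition state is early in both members. At C3, the carbon that carries the varied group, the bond to ask about is C3-C6. C3-C6 at the transition state of the hydrogen member, 2.43 Å, is longer than that bond at the transition state of the methyl member, 2.34 Å. The remaining forming bond is C2-C4. Within each member, C3-C6 at the transition state of the hydrogen member, 2.43 Å, is shorter than C2-C4, 2.69 Å, and C2-C4 at the transition state of the methyl member, 2.69 Å, is longer than C3-C6, 2.34 Å. The charge on C3 comes next. The charge on C3 at the transition state of the methyl member, -0.11 e, is more positive than that at the transition state of the hydrogen member, -0.30 e. The two members are about the same in the C2-C4 distance, the charge on C2, the charge on C6 and the charge on C4, all at the transition state.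

The step ends at `CN1CC=C(c2ccccn2)C1` and `C[C@@H]1C=C(c2ccccn2)CN1C`, and for these the reaction energy in electronic energy between the separate, relaxed molecules of the two sides at ωB97M-V/def2-TZVP//B3LYP-D3(BJ)/def2-SVP in the gas phase for the methyl member, -88.8 kcal/mol, is higher than that for the hydrogen member, -90.7 kcal/mol.

Does the C3-C6 distance at the transition state go along with the barrier here?

In this pair the lower barrier in electronic energy above the separated molecules at ωB97M-V/def2-TZVP//B3LYP-D3(BJ)/def2-SVP in the gas phase goes with the longer C3-C6 distance at the transition state.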